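The forecaster thought of one cyclic act as soon as it saw the two sides of this step.

The step in full: `c1([C:6]2[CH2:10][C@:5](C(F)(F)F)([O:1][C:8](=[O:4])C)N(N=2)c2c3c(ncc2)cc(Cl)cc3)ccc(cc1)-c1ccccc1>>[C:8]([OH:4])(C)=[O:1].c1c2c(c(-n3[c:5](C(F)(F)F)[cH:10][c:6](n3)-c3ccc(cc3)-c3ccccc3)ccn2)ccc1Cl`. In kind, the step is a loss of acetic acid from an acetate.

What do the drawn structures fix? The reactant carries a ring of five atoms, two of them nitrogen. C5 bears O1, the trifluoromethyl group and a ring nitrogen, and C10 bears H10. O4-H10 forms, and O1-C5 and C10-H10 break.

Who moves what? The forecaster pictured O4 reaching across to take H10 from C10 with O1-C5 breaking in the same cyclic transition state.

How high should the barrier be? The forecaster reasoned that the lone pair on the ring nitrogen would help C5 carry positive charge and would lower the barrier. It expected the quinolinyl group to weaken that donation. The trifluoromethyl group should oppose positive charge at C5 and raise the barrier. The forecaster thought H10 relatively acidic beside the carbon-nitrogen double bond. It reasoned that this acidity would offer some compensation. It also reasoned that the ring of the product would help. The forecaster concluded with one figure for the free-energy barrier.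

How far should the two breaking bonds have gone? The forecaster expected cleavage of O1-C5 to run in front, with positive charge at C5 and an acetate-like leaving group. It reasoned that the acidic hydrogen would make proton transfer from C10 more advanced than in a simple alkyl acetate. It expected H10 to remain somewhat nearer to C10 than to O4.

What does the calculation say on the energy? Barriers count from the starting minimum, as gas-phase free energy (Grimme's treatment of low modes, 298 K, 1 atm). OrbMol v2 (a neural network potential) yielded geometries and energies. The potential was fitted to ωB97M-V with def2-TZVPD. Electronic energies were corrected by a small network taught on like steps at the potential's target DFT level. Between the two sides of the step stands an energy change of -22.4 kcal/mol between the path's two minima, the products staying together as one complex. The height of the step comes out as a barrier of 21.1 kcal/mol. The blind forecast of 35.0 kcal/mol for the barrier lies 13.9 kcal/mol over the calculated value. One starting conformer lies behind the barrier.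

And the bonds at the transition state? The Wiberg bond orders stem from GFN2-xTB. At the acetate the calculation shows a C8-O4 bond order of 1.48 at the saddle and a C8-O1 bond order of 1.44. The ring of the same structure shows a C5-C10 bond order of 1.12 and a C10-C6 bond order of 1.08.

What of the new bond? The saddle point has O4-H10 measuring 1.51 Å in the transition structure and an O4-H10 bond order of 0.20. Acetic acid in the product has O4-H10 of length 0.99 Å in the path's last minimum.

What of the carbon-oxygen bond that breaks? The saddle point has an O1-C5 bond order of 0.21. The optimised structures give an O1-C5 separation of 1.44 Å at the start of the path and O1-C5 at 2.17 Å at the saddle point. The guess of 2.20 Å for O1-C5 is 0.03 Å longer than the calculated value.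

What of the carbon-hydrogen bond that breaks? Here the saddle point has a C10-H10 bond order of 0.64. Its lengths are C10-H10 at 1.08 Å at the start of the path and C10-H10 at 1.19 Å at the transition state. The guess of 1.32 Å for C10-H10 is 0.13 Å longer than the calculated value. Not drawn is a hydrogen bond at the end, from the former H10 to a ring nitrogen. Thermal terms stem from the uncorrected potential.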